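Bonds to make and break, as drawn in `C[C:8](N)=[N+:3]=[C-:4][CH3:7]>>C[CH:8](N)[N:3]=[C:4]=[CH2:7]`: C8-H7 forms and C7-H7 breaks. In the same step C7-C4 rises to a double bond and C8-N3 drops to a single bond. Those four labels are the whole job, and I want each atom straight in my head.

Reactant side: C8 carries a methyl group and an amino group and is drawn double-bonded to N3. N3 has the formal positive charge and is drawn double-bonded to C4 as well. C4 has the formal negative charge and carries C7, a methyl carbon, and H7 is one of the three hydrogens on C7. Product side: the formal charges are gone. C8 has four single bonds, to its methyl group, its amino group, the former H7 and N3, and C7 is a methylene end double-bonded to C4. Read along the chain, C7, C4, N3 and C8 are four atoms in a row, and H7 goes from one end of that row to the other.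

Things to settle on the walk along the path. Where does the transition state lie within the stretch in which the bonds change? Do C8-H7 and C7-H7 change together or one after the other? How high is the barrier? Does the path stop anywhere on the way over?

Conventions for these notes, for when I come back to them: unless something else is named, an energy here is an electronic energy at B3LYP-D3(BJ)/def2-SVP in the gas phase, and a barrier is counted from the minimum at the reactant end of the path. For the bonds, bond orders are Wiberg bond orders in the IAO basis.

Now the walk, from the reactant end. Watch H7 the whole way, with its two bonds, C8-H7 and C7-H7. Start with where H7 stands relative to C7 and C8. At 7% of the stretch of the path in which the bonds change the electronic energy at B3LYP-D3(BJ)/def2-SVP in the gas phase is 25.5 kcal/mol above the minimum at the reactant end of the path, with C8-H7 at 2.06 Å (bond order 0.07), C7-H7 at 1.13 Å (0.88).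

Next stop: the top of the climb, the same two bonds to H7, with both bond orders side by side. At 49% of that stretch the energy is 41.1 kcal/mol, with C8-H7 at 1.54 Å (bond order 0.42), C7-H7 at 1.44 Å (0.50).

So where does the transition state lie? The transition state comes at 49% of the stretch of the path in which the bonds change, and judged by how far the bond changes have come, the transition state is central. And how do the two bonds to H7 compare at that point? At the transition state, C7-H7 and C8-H7 are about equally far along.

How high is the barrier? In the calculation the climb comes out as a barrier in electronic energy above the minimum at the reactant end of the path at B3LYP-D3(BJ)/def2-SVP in the gas phase that comes to 41.1 kcal/mol. Right beside it stands a barrier in electronic energy above the minimum at the reactant end of the path at ωB97M-V/def2-TZVP//B3LYP-D3(BJ)/def2-SVP in the gas phase that comes to 41.9 kcal/mol.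

Does the path stop anywhere on the way over? The path has a single stage.

Together or one after the other? Along the path C7-H7 and C8-H7 change together. Bond by bond, C7-H7 is half changed at 51% of the stretch of the path in which the bonds change, and C8-H7 is half changed at 52% of that stretch.

One more look at the two bonds to H7, on the far side of the top. At 97% of the stretch of the path in which the bonds change the electronic energy at B3LYP-D3(BJ)/def2-SVP in the gas phase is 17.7 kcal/mol above the minimum at the reactant end of the path, with C8-H7 at 1.11 Å (bond order 0.87), C7-H7 at 2.00 Å (0.05). The point at 97% of that stretch is not the path's end: its energy stands 32.5 kcal/mol above the minimum at the product end of the path. The step carries a -14.8 kcal/mol reaction energy in electronic energy between the minima at the two ends of the path at B3LYP-D3(BJ)/def2-SVP in the gas phase.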